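`Fc1ccc([CH2:4]/[CH:7]=[CH:11]\[CH:2]=[CH:8]/[CH:10]=[CH2:6])cc1>>Fc1ccc(/[CH:4]=[CH:7]/[CH:11]=[CH:2]\[CH:8]=[CH:10]/[CH3:6])cc1`

`c1ccc(C[CH2:4]/[CH:7]=[CH:11]\[CH:2]=[CH:8]/[CH:10]=[CH2:6])cc1>>c1ccc(C/[CH:4]=[CH:7]/[CH:11]=[CH:2]\[CH:8]=[CH:10]/[CH3:6])cc1`

The two reactions drawn here belong to one class: read from left to right, each is a [1,7]-sigmatropic hydrogen shift.

The single change between the two structures lies on C4: the 4-fluorophenyl member carries a 4-fluorophenyl group there, and the benzyl member carries a benzyl group. Each reactant is an open chain of seven carbons, running C4, C7, C11, C2, C8, C10, C6. In both, C4 is a saturated carbon bearing H4, and the chain holds three conjugated double bonds, C7-C11, C2-C8 and C10-C6, with C6 as a terminal methylene carbon. The same bonds change in both members: H4-C6 forms and H4-C4 breaks. Along the chain, C4-C7, C11-C2 and C8-C10 each rise to a double bond, while C7-C11, C2-C8 and C10-C6 each drop to a single bond. The changed group stands on C4, an atom whose bond to H4 breaks. In the 4-fluorophenyl member, a six-membered ring is bonded directly to C4, with fluorine on the ring carbon opposite that bond. In the benzyl member, a methylene carbon stands between C4 and an unsubstituted phenyl ring. Each product is a conjugated triene with a methyl group at C6 and the changed group on the doubly bonded C4.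

Both members' barriers are counted from the reactant at its lowest located minimum; the level B3LYP-D3(BJ)/def2-SVP and the gas phase apply to every barrier here; one set of geometries, from B3LYP-D3(BJ)/def2-SVP, serves both kinds of energy, and the harmonic frequencies come from there too; at 1.0 kcal/mol or less a gap counts as too close to call; to get the zero-point-corrected energy, the harmonic vibrations' zero-point energy is added to the electronic energy.

In electronic energy one finds a barrier of 18.2 kcal/mol for the 4-fluorophenyl member and of 22.3 kcal/mol for the benzyl member: the two lie 4.1 kcal/mol apart, and the 4-fluorophenyl member has the lower barrier.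

For the 4-fluorophenyl member the barrier in the zero-point-corrected energy is 15.6 kcal/mol, for the benzyl member it is 19.4 kcal/mol: the two lie 3.8 kcal/mol apart, and the 4-fluorophenyl member has the lower barrier.

With the change of the kind of energy the 4-fluorophenyl member's barrier moves by -2.6 kcal/mol and the benzyl member's by -2.9 kcal/mol; the benzyl member's barrier less the 4-fluorophenyl member's makes a gap of +4.1 kcal/mol before the change and of +3.8 kcal/mol after, a move of 0.3 kcal/mol.

With 164 pairs of 66 reactions of this class counted, a gap moves by 0.1 kcal/mol in the median where a barrier moves by 2.6 kcal/mol (sizes alone), and by 0.2 kcal/mol or less in eight pairs of ten; where the gap is called in electronic energy, in 102 pairs, the order holds in the zero-point-corrected energy in 97, turns in none and is too close to call in 5; this pair is one of those counted.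

If a further pair of this class is in question, the estimate of the gap in the zero-point-corrected energy is the gap in electronic energy, to within 0.2 kcal/mol in eight cases of ten; the barriers themselves move at least twice as far: 2.6 kcal/mol in the median against 0.1 kcal/mol; what is counted is what the change of the kind of energy does to a pair's gap, not the error of the harmonic treatment.

For this pair the gap's move is 0.3 kcal/mol: beyond the 0.2 kcal/mol that covers eight cases of ten; the pair's order holds: the 4-fluorophenyl member has the lower barrier in electronic energy and in the zero-point-corrected energy.

How often such an estimate holds was counted on some computed cases of the class; for further cases it may hold less often.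

The electronic barriers are better taken from ωB97M-V/def2-TZVP, which on the same geometries gives 25.2 kcal/mol for the 4-fluorophenyl member and 28.4 kcal/mol for the benzyl member.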